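Student: When someone quotes the barrier of this rearrangement, which number do they mean?

Tutor: Let us start from the drawing, `C[C:9](=[CH2:3])[O:6][CH2:2]/[CH:5]=[CH:8]/F>>C[C:9]([CH2:3][C@@H:8](F)[CH:5]=[CH2:2])=[O:6]`. C9 carries a methyl group and the ether oxygen O6, and it is doubly bonded to the methylene C3. O6 is tied to the methylene C2, next comes C5, and C8 at the chain's end carries fluorine. C3-C8 forms and O6-C2 breaks. C9-O6 rises to a double bond, and C2-C5 rises to a double bond. C3-C9 drops to a single bond, and C5-C8 drops to a single bond. The reacting atoms form a ring of six atoms at the transition state, a chair.

From the structures alone, the forecaster reasoned that the new ketone carbonyl should make the step release energy. It thought that moving fluorine off the alkene carbon would take some of that release away, while the methyl group on C9 would help the ketone side. For the barrier, the forecaster argued that fluorine on C8 could take up negative character inductively, and that it would also make that allyl end a poorer partner. It expected the two effects to cancel roughly, which should leave a barrier usual for a simple aliphatic case.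

Now a convention is needed: barriers are counted from the reactant at its lowest located minimum; unless something else is named they are given in electronic energy, in the gas phase, at ωB97M-V/def2-TZVP//B3LYP-D3(BJ)/def2-SVP. For the saddle point the calculation finds a barrier in electronic energy above the reactant at its lowest located minimum at ωB97M-V/def2-TZVP//B3LYP-D3(BJ)/def2-SVP in the gas phase that comes to 32.5 kcal/mol. On that height, the blind forecast of 29.0 kcal/mol for the barrier in electronic energy above the reactant at its lowest located minimum at ωB97M-V/def2-TZVP//B3LYP-D3(BJ)/def2-SVP in the gas phase was 3.5 kcal/mol too low. The blind forecast of -16.0 kcal/mol for the reaction energy in electronic energy between the separate, relaxed molecules of the two sides at ωB97M-V/def2-TZVP//B3LYP-D3(BJ)/def2-SVP in the gas phase was 5.3 kcal/mol too high.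

Next we change the kind of energy. Going from electronic energy to electronic energy with zero-point energy at B3LYP-D3(BJ)/def2-SVP in the gas phase lowers the barrier, counted from the reactant at its lowest located minimum, by 1.4 kcal/mol. The enthalpy of activation is the difference in enthalpy between the transition state and the reactant, thermal energy included. Going from electronic energy to enthalpy at B3LYP-D3(BJ)/def2-SVP in the gas phase lowers the barrier, counted from the reactant at its lowest located minimum, by 1.8 kcal/mol. With the entropy term included, going from electronic energy to free energy (harmonic, 1 atm) at B3LYP-D3(BJ)/def2-SVP in the gas phase moves the barrier, counted from the reactant at its lowest located minimum, by 0.3 kcal/mol, which counts as about the same. Treating the low modes after Grimme and choosing the other standard state leaves us with a barrier in free energy (low modes after Grimme, 1 M) above the reactant at its lowest located minimum at ωB97M-V/def2-TZVP//B3LYP-D3(BJ)/def2-SVP in the gas phase that comes to 31.8 kcal/mol.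

Finally, the starting point of the count can be changed, and the same saddle point then has a barrier in electronic energy above the minimum at the reactant end of the path at ωB97M-V/def2-TZVP//B3LYP-D3(BJ)/def2-SVP in the gas phase that comes to 28.5 kcal/mol.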